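We put the step on the board: `c1ccc(Cn2c(SCc3ccccc3)nc(N(C[CH:7]=[CH2:1])C(=O)C)[c:5]c2=O)cc1>>c1cc(CSc2nc3N(C[CH:7][CH2:1][c:5]3c(n2Cc2ccccc2)=O)C(C)=O)ccc1`. C1-C5 is the bond to make, and the drawing shows no bond that breaks. C1-C7 falls to a single bond. The step is an attack of an aryl radical on an allyl group that closes a six-membered ring.

Now let us read what sits around the reacting atoms. C5 is the ring carbon that bears the radical in the reactant; its neighbours in the ring are the carbonyl carbon and the carbon that carries the nitrogen. That nitrogen holds an acetyl group and the allyl chain, whose methylene is bonded to C7. C1 is the terminal methylene of the double bond. In the product, C1 is bonded to C5 and the radical sits on C7. The sulfur-linked benzyl group and the second benzyl group stand on other atoms of the ring, neither of them on a neighbour of C5.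

Two questions go up on the board. How far apart are C1 and C5 at the saddle point? And how much has C1-C7 stretched there, set against the reactant and the product?

We find a C1-C5 length of 2.38 Å at the saddle point and C1-C7 at 1.34 Å in the transition state. Next to them we write C1-C7 at 1.32 Å in the path's first minimum. The same column gets C1-C5 at 1.50 Å at the path's product end and C1-C7 at 1.48 Å at the product end of the path.

How high is the climb to that transition state, and where does the step finish? For the energies, gas-phase electronic energy is meant, measured from the minimum at the start of the path. The energies and coordinates were produced by a neural network potential named OrbMol v2. The computation returns a 2.7 kcal/mol barrier. The step as a whole comes with a reaction energy that comes to -45.5 kcal/mol from one end of the path to the other. A single starting conformer lies behind the barrier. The potential aims to copy ωB97M-V with def2-TZVPD.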